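Bonds to make and break in `CN1[CH2:5][CH:9]=[C:7](c2cccc(C#N)c2)[CH2:3]1>>Cn1[cH:5][cH:9][c:7](-c2cccc(C#N)c2)[cH:3]1.[H][H]`: H5-H3 forms, while H5-C5 and C3-H3 break.

As drawn, from left to right, this step is a loss of dihydrogen from a five-membered ring (a 1,4-elimination across the ring).

The reactant `CN1[CH2:5][CH:9]=[C:7](c2cccc(C#N)c2)[CH2:3]1` is a dihydropyrrole: a five-membered ring of one nitrogen and four carbons, with a methyl group on the nitrogen. Both departing hydrogens sit on ring methylene carbons, the two carbons bonded to that nitrogen. C5 carries H5 plus a second hydrogen, and C3 carries H3 plus a second hydrogen. The drawn ring double bond joins C9 and C7. C9 is bonded to C5 and bears one hydrogen. C7 is bonded to C3 and bears an aryl substituent, a phenyl ring with a cyano group meta to the bond that links it to C7.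

The product `Cn1[cH:5][cH:9][c:7](-c2cccc(C#N)c2)[cH:3]1` is a pyrrole, formed alongside dihydrogen. C5-C9 rises to a double bond, C7-C3 rises to a double bond, and C9-C7 drops to a single bond. C5 and C3 each bear one hydrogen.

Both barriers are electronic energies in the gas phase, counted from the reactant at its lowest located minimum, on geometries from B3LYP-D3(BJ)/def2-SVP. From M06-2X/def2-TZVP to ωB97M-V/def2-TZVP this step's barrier goes from 48.7 kcal/mol to 47.8 kcal/mol: by -0.9 kcal/mol. The 266 steps of its class computed alike show -1.1 kcal/mol in the median for that change, eight of ten between -1.7 kcal/mol and -0.9 kcal/mol: this step lies at the upper edge of that span. On a next step computed alike the M06-2X/def2-TZVP barrier and the class's median together estimate the barrier that ωB97M-V/def2-TZVP would give, allowance 0.6 kcal/mol: eight of ten or more of the steps counted came within the allowance. Left as they are, this step's two barriers are 0.9 kcal/mol apart; the class's median added gives a sum of 47.6 kcal/mol, 0.2 kcal/mol away: within the allowance. This step is one of the 266 steps counted.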